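Student: For `[CH:9](/C(/C=C/c1nc(C)ccc1)=O)=[CH:5]\c1nc(ccc1)C.[CH:4]1[CH:3]=[CH:7]C[CH:8]=1.N(c1cc(C(F)(F)F)cc(c1)C(F)(F)F)C(Nc1cc(C(F)(F)F)cc(c1)C(F)(F)F)=S>>[C@@H:8]12[CH:4]=[CH:3][C@@H:7](C1)[C@@H:5](c1cccc(n1)C)[C@@H:9]2C(/C=C/c1nc(ccc1)C)=O.c1(cc(cc(NC(Nc2cc(cc(c2)C(F)(F)F)C(F)(F)F)=S)c1)C(F)(F)F)C(F)(F)F`, how large is the barrier, and how long are the two new carbon-carbon bonds at the saddle point?

Tutor: The forecaster pictured one concerted but uneven step between the cyclopentadiene and one alkene arm of the substrate. The forecaster saw the structures, the changing bonds, the method and the questions, and no number. It reasoned that the diaryl thiourea would form no new bond and would make the enone poorer in electrons through its grip on the carbonyl oxygen. The forecaster argued that C5 should carry the largest acceptor coefficient as the beta carbon of the enone. It expected C7 to attack C5 first. The forecaster reasoned that C9 would gain enolate character as charge flowed into the ketone, and that its bond to C8 would form more slowly. The pyridine ring on C5 might draw the two bonds a little closer together, but the forecaster judged the ketone to be the stronger pull. So it expected a clearly uneven pair, with C5-C7 the shorter bond and C9-C8 the longer one.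

For the height, the forecaster argued that the cyclopentadiene should be a reactive diene. It reasoned that a disubstituted alkene conjugated with both the aryl ring and the carbonyl group would be less reactive. The forecaster thought the thiourea would ease the barrier. It also reasoned that counting from partners lying together would give a larger barrier than counting from separated molecules.

Now let us read the drawing itself. As drawn, the step is a Diels-Alder reaction of an unsaturated carbonyl compound with a thiourea beside it. Two bonds form, C5-C7 and C9-C8. C5-C9, C7-C3 and C4-C8 each drop to a single bond, and C3-C4 becomes double. The diaryl thiourea appears unchanged on both sides.

What, then, of the height?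

Both geometries and energies were taken from the neural network potential OrbMol v2. The potential aims to copy ωB97M-V with def2-TZVPD. A small network trained on like steps at the potential's target DFT level corrected geometries and energies alike. The scale is gas-phase electronic energy, from the path's first minimum; at the start of the path the molecules form one complex. The climb comes out as a barrier of 19.1 kcal/mol. The blind forecast of 19.0 kcal/mol for the barrier proved 0.1 kcal/mol too low. The step as a whole carries a -18.3 kcal/mol reaction energy between the path's two minima, where the products stay together as one complex. A single arrangement and conformer of the partners was followed, and a lower one is not ruled out.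

Now for the shape of the transition state. The Wiberg bond orders come from GFN2-xTB. On the reacting alkene of the substrate, the transition state has a bond order of 1.36 for C5-C9 in the transition state. Within the cyclopentadiene ring it has a bond order of 1.39 for C7-C3, a bond order of 1.41 for C3-C4 and a bond order of 1.49 for C4-C8. In the product, the new bonds show a C5-C7 distance of 1.57 Å at the product end of the path and C9-C8 measuring 1.57 Å at the product end of the path. Back at the saddle point, the bond joining C7 to C5 shows a bond order of 0.42 for C5-C7 at the saddle point and C5-C7 measuring 2.04 Å in the transition structure. The guess of 2.09 Å for C5-C7 turned out 0.05 Å too long. The other forming bond shows a bond order of 0.23 for C9-C8 and C9-C8 measuring 2.40 Å at the saddle point. The forecast of 2.60 Å for C9-C8 turned out 0.20 Å too long. The drawing leaves out a hydrogen bond from a hydrogen on nitrogen of the diaryl thiourea to a carbonyl oxygen, present at all three points. Not drawn is a hydrogen bond at all three points, from another hydrogen on nitrogen of the diaryl thiourea to a carbonyl oxygen. The carbonyl group on the alkene lies under the diene (endo), and the other approach is not told here.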